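Notes to self on the ring opening of `C[C:1]1=[C:8](N)[NH:4][NH:7][NH:6]1`. Start with the bonds. N7-N6 breaks, and that is the only bond that is cut as drawn; no new bond is made between atoms that were apart. The rest is a reshuffle along the chain. N6-C1 rises to a double bond. C8-C1, the ring double bond that carries the methyl group on C1 and the amino group on C8, drops to a single bond. C8 is then drawn with a double bond to N4. N7 stays attached to N4 and ends up as the chain terminus.

The product is `[H]/[N:6]=[C:1](C)/[C:8](N)=[NH+:4]\[NH-:7]`. As drawn it is an open chain with a formal positive charge on N4 and a formal negative charge on N7, so the molecule is neutral overall. N6 keeps one hydrogen and becomes the imine nitrogen at the other end of the chain. The whole step is `C[C:1]1=[C:8](N)[NH:4][NH:7][NH:6]1>>[H]/[N:6]=[C:1](C)/[C:8](N)=[NH+:4]\[NH-:7]`. At the saddle point the reacting atoms form a ring of five atoms: C1, C8, N4, N7 and N6.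

Questions to carry along. How high is the climb for cutting one nitrogen-nitrogen bond in this ring? How does the number move when the same stationary points are re-evaluated at the other two levels? Where does the open chain lie relative to the ring?

Convention for everything below: the level is B3LYP-D3(BJ)/def2-SVP in the gas phase and the energies are given in electronic energy, unless something else is named; a barrier is counted from the minimum at the reactant end of the path. For the climb the calculation gives a 22.7 kcal/mol barrier in electronic energy above the minimum at the reactant end of the path at B3LYP-D3(BJ)/def2-SVP in the gas phase. For the open chain against the ring it gives a -6.4 kcal/mol reaction energy in electronic energy between the minima at the two ends of the path at B3LYP-D3(BJ)/def2-SVP in the gas phase.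

Now the single points, one level after the other. The next level yields a 29.9 kcal/mol barrier in electronic energy above the minimum at the reactant end of the path at M06-2X/def2-TZVP//B3LYP-D3(BJ)/def2-SVP in the gas phase. Set against the geometry's own level, in electronic energy in the gas phase, the change from B3LYP-D3(BJ)/def2-SVP to M06-2X/def2-TZVP//B3LYP-D3(BJ)/def2-SVP raises the barrier, counted from the minimum at the reactant end of the path, by 7.1 kcal/mol. The two ends of the path are separated there by a -0.6 kcal/mol reaction energy in electronic energy between the minima at the two ends of the path at M06-2X/def2-TZVP//B3LYP-D3(BJ)/def2-SVP in the gas phase.

The third level yields a 29.6 kcal/mol barrier in electronic energy above the minimum at the reactant end of the path at ωB97M-V/def2-TZVP//B3LYP-D3(BJ)/def2-SVP in the gas phase. Here, in electronic energy in the gas phase, the change from B3LYP-D3(BJ)/def2-SVP to ωB97M-V/def2-TZVP//B3LYP-D3(BJ)/def2-SVP raises the barrier, counted from the minimum at the reactant end of the path, by 6.8 kcal/mol. For the ring against the open chain the calculation gives a 0.6 kcal/mol reaction energy in electronic energy between the minima at the two ends of the path at ωB97M-V/def2-TZVP//B3LYP-D3(BJ)/def2-SVP in the gas phase.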